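As drawn, the reactant `C[C:1](=[O:5])CC[NH:6][NH2:7]` carries a ketone at one end of a short chain and a hydrazine unit at the other. The carbonyl carbon C1 bears a methyl group and the oxygen O5. Two methylene groups link C1 to the inner nitrogen N6, which carries H6 and is bonded to the terminal nitrogen N7, one of whose hydrogens is H7. In the product `[H]/[N:7]=[N:6]/CC[CH:1](C)[OH:5]` the carbon C1 is that of a secondary alcohol and the two nitrogens make up a diazene. Four bonds to hydrogen are involved. C1-H6 forms and O5-H7 forms, while N6-H6 breaks and N7-H7 breaks. In the drawn structures N6-N7 rises to a double bond, and C1-O5 drops to a single bond. The labelled reaction is `C[C:1](CC[NH:6][NH2:7])=[O:5]>>[H]/[N:7]=[N:6]/CC[CH:1](C)[OH:5]`. At the transition state the reacting atoms form a ring of six atoms.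

From the structures alone, the forecaster reasoned that the two hydrogens would not travel alike. It reasoned that H7 should go to the basic oxygen as a proton, and that this transfer would run ahead. The forecaster thought that the hydride-like shift of H6 to C1 would come afterwards, once the partly protonated carbonyl carbon should accept it. The forecaster pictured a single saddle point with two recognisable stages, a proton shift and then a hydride shift. The barrier was expected to be raised by the cost of making a bond to hydrogen at a trigonal carbon and by the hydrazine being, in the forecaster's view, a poor reductant, a view that is mistaken as a general claim, since hydrazines are good reducing agents. The forecaster judged that driving force and bond reorganisation would balance, and that the transition state should therefore be central.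

Two conventions are needed to follow the path: unless something else is named, an energy here is an electronic energy at B3LYP-D3(BJ)/def2-SVP in the gas phase, and a barrier is counted from the minimum at the reactant end of the path, and by bond order is meant the Wiberg bond order in the IAO basis.

The place to look at the reactant end is the pair of hydrogens still attached to nitrogen, each facing its acceptor atom: at 2% of the stretch of the path in which the bonds change the electronic energy at B3LYP-D3(BJ)/def2-SVP in the gas phase is 14.6 kcal/mol above the minimum at the reactant end of the path, with C1-H6 at 2.04 Å (bond order 0.03), O5-H7 at 1.69 Å (0.08), N6-H6 at 1.05 Å (0.89), N7-H7 at 1.02 Å (0.84). What to look at next is how high the path goes between its two ends. The climb to the saddle point comes out as a 44.0 kcal/mol barrier in electronic energy above the minimum at the reactant end of the path at B3LYP-D3(BJ)/def2-SVP in the gas phase. On the same geometries, a second functional yields a 51.1 kcal/mol barrier in electronic energy above the minimum at the reactant end of the path at ωB97M-V/def2-TZVP//B3LYP-D3(BJ)/def2-SVP in the gas phase. Regarding this height, the blind forecast of 35.0 kcal/mol for the barrier in electronic energy above the minimum at the reactant end of the path at B3LYP-D3(BJ)/def2-SVP in the gas phase came out 9.0 kcal/mol too low.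

Where on the path does the saddle point lie? In the calculation, the transition state comes at 44% of the stretch of the path in which the bonds change. The blind forecast that the transition state would be central holds: judged by how far the bond changes have come, the transition state is central.

Do the two transfers come one after the other? For the carbon end, C1-H6 reaches half of its change at 42% of the stretch of the path in which the bonds change, and for the oxygen end, O5-H7 reaches half of its change at 48% of that stretch. At the saddle point itself, C1-H6 is further along than O5-H7 at the transition state. Concerning the sequence, the blind forecast that O5-H7 would change before C1-H6 along the path has the numbers leaning against it: they put C1-H6 ahead, though not by enough on every measure for a firm call. As to the form of the profile, the forecast that the path would run in two stages does not hold: the path runs in one stage.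

It remains to see where the same four contacts stand at the product end, with the hydrogens now on carbon and oxygen: at 98% of the stretch of the path in which the bonds change the electronic energy at B3LYP-D3(BJ)/def2-SVP in the gas phase is 18.9 kcal/mol above the minimum at the reactant end of the path, with C1-H6 at 1.11 Å (bond order 0.88), O5-H7 at 0.98 Å (0.76), N6-H6 at 1.95 Å (0.04), N7-H7 at 1.77 Å (0.12).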